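`C[N:1]1[C:6](=[O:10])[C:4](=[O:2])[CH:3]=[C:9]1c1ccco1`

Do N1-C6 and C6-C4 have to break in `C[N:1]1[C:6](=[O:10])[C:4](=[O:2])[CH:3]=[C:9]1c1ccco1>>C/[N:1]=[C:9](\c1ccco1)[CH:3]=[C:4]=[O:2].[C-:6]#[O+:10]`, and does any new bond have to be made?

The step drawn here, read from left to right, is a loss of carbon monoxide from a pyrrole-2,3-dione to an imidoylketene.

Both bonds are gone on the product side, and no pair of atoms is newly joined. C6 and O10 stand apart from the rest as `[C-]#[O+]`.

What does the ring look like on the left? `C[N:1]1[C:6](=[O:10])[C:4](=[O:2])[CH:3]=[C:9]1c1ccco1` is a five-membered ring of N1, C6, C4, C3 and C9. C6 and C4 are neighbouring carbonyl carbons, double-bonded to O10 and O2. C3 carries one hydrogen and is double-bonded to C9. N1 carries a methyl group, and C9 carries a furan ring, joined through a carbon next to the furan oxygen.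

What becomes of the open chain on the right? In `C/[N:1]=[C:9](/[CH:3]=[C:4]=[O:2])c1ccco1`, N1-C9 rises to a double bond, C3-C9 drops to a single bond, and C4-C3 rises to a double bond. C4 stands between C3 and O2 with a double bond to each, and N1 has two neighbours where the ring gave it three.

And the small molecule? C6-O10, a double bond in the ring, is a triple bond here, with a formal negative charge on C6 and a formal positive charge on O10.

The two levels differ in how the energy is computed, not in the structures: the geometries are those of B3LYP-D3(BJ)/def2-SVP; by reaction energy is meant the difference between the separate, relaxed molecules of the two sides; electronic energies in the gas phase are used throughout.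

This step's reaction energy is 38.3 kcal/mol at B3LYP/def2-SVP and 42.2 kcal/mol at B3LYP-D3(BJ)/def2-SVP; that is a shift of +3.9 kcal/mol.

Over 226 counted steps of this class, shifts run from +3.4 kcal/mol to +4.2 kcal/mol in eight cases of ten, with a median of +3.9 kcal/mol; this step is among those counted and lies inside that span.

For a further step in this class, add 3.9 kcal/mol to its reaction energy at B3LYP/def2-SVP to estimate the one at B3LYP-D3(BJ)/def2-SVP, give or take 0.5 kcal/mol, as far as that span reaches from the median; such a margin covers the move from one level to the other and says nothing of the error left at the second.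

Worked on this step, 38.3 kcal/mol plus 3.9 kcal/mol makes 42.2 kcal/mol: the value at B3LYP-D3(BJ)/def2-SVP, to the tenth. On the same geometries the more reliable ωB97M-V/def2-TZVP gives this step a reaction energy of +31.0 kcal/mol.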